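Start with what sits on the reacting atoms in `C/[N:8]=[N+:6](\C)[N-:2]C(=O)CC#N.FC(F)[C:7]#[CH:9]>>C[N:8]1[N:6](C)[N:2](C(=O)CC#N)[C:7](C(F)F)=[CH:9]1`. N2 carries the negative formal charge and an acyl group, a carbonyl with a cyano group at the end of its short chain. N6 carries the positive formal charge and a methyl group, and N8 has a methyl group of its own. On the other partner, C7 bears a difluoromethyl group and C9 bears only hydrogen.

The step drawn here, read from left to right, is a 1,3-dipolar cycloaddition of an azimine to an alkyne.

Two bonds form, N8-C9 and N2-C7, so a five-membered ring closes. N8-N6 drops to a single bond. C7-C9 is a triple bond on the left and a double bond on the right.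

The forecaster reasoned that the acyl group would spread negative charge from N2 onto the carbonyl oxygen. It reasoned that this would weaken the reach of the dipole toward the alkyne. The difluoromethyl group should lower the empty orbital of the alkyne only modestly. The forecaster expected a moderate match of orbitals. The barrier would go up further as N2 gave up its amide-type conjugation. The forecaster judged that joining the difluoromethyl carbon to the acylated nitrogen would add to the cost. The forecaster expected a clearly favourable step from forming two new sigma bonds and a ring alkene. It thought the lost stabilisation of the dipole would hold that back.

To put figures on the step, barriers are counted from the separated molecules; unless something else is named they are given in electronic energy, in the gas phase, at ωB97M-V/def2-TZVP//B3LYP-D3(BJ)/def2-SVP. For this pair the calculation gives a barrier of 7.8 kcal/mol in electronic energy above the separated molecules at ωB97M-V/def2-TZVP//B3LYP-D3(BJ)/def2-SVP in the gas phase. As for the climb, the blind forecast of 24.0 kcal/mol for the barrier in electronic energy above the separated molecules at ωB97M-V/def2-TZVP//B3LYP-D3(BJ)/def2-SVP in the gas phase was 16.2 kcal/mol too high.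

Now go through the kinds of energy. Next comes a barrier of 8.8 kcal/mol in electronic energy with zero-point energy above the separated molecules at ωB97M-V/def2-TZVP//B3LYP-D3(BJ)/def2-SVP in the gas phase.

The enthalpy of activation is the difference in heat content between the transition state and the starting molecules, with zero-point and thermal energy counted in.

On that footing the step has a barrier of 8.4 kcal/mol in enthalpy above the separated molecules at ωB97M-V/def2-TZVP//B3LYP-D3(BJ)/def2-SVP in the gas phase. The move to free energy brings a barrier of 21.5 kcal/mol in free energy (harmonic, 1 atm) above the separated molecules at ωB97M-V/def2-TZVP//B3LYP-D3(BJ)/def2-SVP in the gas phase. A different handling of the low modes gives a barrier of 22.4 kcal/mol in free energy (low modes after Grimme, 1 atm) above the separated molecules at ωB97M-V/def2-TZVP//B3LYP-D3(BJ)/def2-SVP in the gas phase. The standard state comes next, with a barrier of 20.5 kcal/mol in free energy (low modes after Grimme, 1 M) above the separated molecules at ωB97M-V/def2-TZVP//B3LYP-D3(BJ)/def2-SVP in the gas phase. The harmonic counterpart stands at a barrier of 19.6 kcal/mol in free energy (harmonic, 1 M) above the separated molecules at ωB97M-V/def2-TZVP//B3LYP-D3(BJ)/def2-SVP in the gas phase.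

Where does the count start? A second starting point brings a barrier of 17.4 kcal/mol in free energy (low modes after Grimme, 1 M) above the complex of the two partners at ωB97M-V/def2-TZVP//B3LYP-D3(BJ)/def2-SVP in the gas phase. The bare electronic figure from the same start is a barrier of 15.6 kcal/mol in electronic energy above the complex of the two partners at ωB97M-V/def2-TZVP//B3LYP-D3(BJ)/def2-SVP in the gas phase. Counted from the complex of the two partners the barrier in electronic energy at B3LYP-D3(BJ)/def2-SVP in the gas phase is 10.5 kcal/mol higher than counted from the separated molecules. The depth of the complex is no sharp number here: in a double-zeta basis close partners borrow each other's basis functions, and that lowers both the complex and the transition state by a few kcal/mol against the separated molecules.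

Now to where the step leads. The step delivers a reaction energy in electronic energy between the separate, relaxed molecules of the two sides at ωB97M-V/def2-TZVP//B3LYP-D3(BJ)/def2-SVP in the gas phase that comes to -64.9 kcal/mol. The blind forecast of -40.0 kcal/mol for the reaction energy in electronic energy between the separate, relaxed molecules of the two sides at ωB97M-V/def2-TZVP//B3LYP-D3(BJ)/def2-SVP in the gas phase was 24.9 kcal/mol too high. The path shows a reaction energy in electronic energy between the minima at the two ends of the path at ωB97M-V/def2-TZVP//B3LYP-D3(BJ)/def2-SVP in the gas phase that comes to -53.3 kcal/mol. The same path also carries a reaction energy in electronic energy between the minima at the two ends of the path at B3LYP-D3(BJ)/def2-SVP in the gas phase that comes to -53.1 kcal/mol.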